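The first reactant, `COC(=O)[N-:7][N+:4](C)=[CH2:5]`, carries a formal negative charge on N7 and a formal positive charge on N4. N7 bears the methyl carbamate group, N4 bears a methyl group, and C5 is an unsubstituted methylene end joined to N4 by a drawn double bond. The second reactant, `CS[C:6]#[C:2]C`, is an alkyne whose C6 carries a methylthio group and whose C2 carries a methyl group.

The product `COC(=O)[N:7]1[N:4](C)[CH2:5][C:2](C)=[C:6]1SC` holds a five-membered ring. Its ring atoms are N7, N4, C5, C2 and C6. To reach it, C5-C2 forms and N7-C6 forms. In the drawing C5-N4 drops to a single bond, and the triple bond of the alkyne ends as the double bond of the ring. The methyl-bearing carbon of the alkyne thus meets the methylene end, and the sulfur-bearing carbon meets the carbamate nitrogen.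

Three things are open. Where do the four reacting atoms stand at the start of the stretch in which the bonds change? How high is the barrier? Do the two new bonds close together or one after the other?

Before any number, two conventions are needed. For the energies, what follows is electronic energy at B3LYP-D3(BJ)/def2-SVP in the gas phase wherever nothing else is named, with each barrier counted from the complex of the two partners. For the bonds, the bond orders are of Wiberg's kind, in the IAO basis.

Look at the two gaps that have to close, the one between the carbon atoms and the one between nitrogen and carbon. In the calculation, 2% into the stretch of the path in which the bonds change, the electronic energy at B3LYP-D3(BJ)/def2-SVP in the gas phase stands at 6.8 kcal/mol above the complex of the two partners; C5-C2 is 2.57 Å long (bond order 0.08), N7-C6 is 2.91 Å long (0.04).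

How high does the energy go from the complex? The top of the path corresponds to a barrier of 11.8 kcal/mol in electronic energy above the complex of the two partners at B3LYP-D3(BJ)/def2-SVP in the gas phase. A single-point energy on the same geometries gives a barrier of 15.6 kcal/mol in electronic energy above the complex of the two partners at ωB97M-V/def2-TZVP//B3LYP-D3(BJ)/def2-SVP in the gas phase.

Where on the path does that top lie? By the computed bond changes, the transition state lies at 25% of the stretch of the path in which the bonds change.

Past the top, the thing to watch is again the pair of new bonds, each with its length and its bond order, and the energy that goes with them. On the product side, 76% into the stretch of the path in which the bonds change, the electronic energy at B3LYP-D3(BJ)/def2-SVP in the gas phase stands at 18.7 kcal/mol below the complex of the two partners; C5-C2 is 1.54 Å long (bond order 0.95), N7-C6 is 1.89 Å long (0.66).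

What remains is the sequence of the two ring-closing bonds. Followed over the whole stretch, along the path N7-C6 lags behind C5-C2.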